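`CCO[C:8]1=[CH:1][CH:9]=[CH:4][C:3](C)(C)[S:6]1>>CCO[C:8](/[CH:1]=[CH:9]\[CH:4]=[C:3](C)C)=[S:6]`

`C[C:3]1(C)[CH:4]=[CH:9][CH:1]=[C:8](c2ccco2)[S:6]1>>C[C:3](C)=[CH:4]/[CH:9]=[CH:1]\[C:8](c1ccco1)=[S:6]`

The two reactions drawn here belong to one class: read from left to right, each is a six-electron ring opening of a 2H-thiopyran, in which the bond from sulfur to the saturated ring carbon breaks, to an open-chain thiocarbonyl compound with a cis middle double bond.

The two structures differ at one position: C8 carries an ethoxy group in the ethoxy member and a 2-furyl group in the 2-furyl member. The ethoxy group is joined to C8 through its oxygen atom, the 2-furyl group through a carbon of its five-membered furan ring. The rest of the two reactants is the same: a six-membered ring of S6, C8, C1, C9, C4 and C3, drawn with double bonds at C1-C8 and C4-C9. C3 is the saturated ring carbon and bears two methyl groups. In both reactions one bond breaks, S6-C3, and no bond forms. As drawn, S6-C8 rises to a double bond, C1-C8 drops to a single bond, C9-C1 rises to a double bond, C4-C9 drops to a single bond and C3-C4 rises to a double bond. The varied group sits on C8, an atom bonded directly to S6 and thus next to the breaking bond. Each product is an open chain with a thiocarbonyl group at one end, S6 on C8, where the ethoxy or 2-furyl group stays attached, and the two methyl groups on C3 at the other end.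

The level and the medium stay the same throughout: B3LYP-D3(BJ)/def2-SVP, in the gas phase; gaps of 1.0 kcal/mol or less are left uncalled; the two barriers have the same kind of zero: the reactant at its lowest located minimum; both kinds of energy rest on the geometries computed at B3LYP-D3(BJ)/def2-SVP, and the harmonic frequencies are computed there too; to get the zero-point-corrected energy, the harmonic vibrations' zero-point energy is added to the electronic energy. In electronic energy the calculation gives 16.4 kcal/mol for the ethoxy member and 23.1 kcal/mol for the 2-furyl member, a gap of 6.7 kcal/mol with the ethoxy member as the lower. The barriers in the zero-point-corrected energy are 15.2 kcal/mol for the ethoxy member and 21.7 kcal/mol for the 2-furyl member; between the two lies a gap of 6.5 kcal/mol, the ethoxy member being the lower. The ethoxy member's barrier moves by -1.2 kcal/mol from electronic energy to the zero-point-corrected energy, the 2-furyl member's by -1.4 kcal/mol; the 2-furyl member's barrier less the ethoxy member's makes a gap of +6.7 kcal/mol before the change and of +6.5 kcal/mol after, a move of 0.2 kcal/mol. Taking the counted pairs of the class together, 263 pairs of 242 reactions, barriers move by 1.3 kcal/mol in the median, gaps by 0.1 kcal/mol, each taken without its sign; in eight of ten pairs the gap moves by 0.2 kcal/mol at most; 160 of the pairs have a gap that is called in electronic energy: in the zero-point-corrected energy the order is kept in 158 of these, turned round in none and too close to call in 2; the count takes in this pair too. When a further pair of the class is taken up, the gap in the zero-point-corrected energy is estimated as the gap in electronic energy, plus or minus 0.2 kcal/mol in eight cases of ten; against a gap's 0.1 kcal/mol, a barrier's own median move is 1.3 kcal/mol: twice as much or more; what is counted is what the change of the kind of energy does to a pair's gap, not the error of the harmonic treatment. This pair's gap moves by 0.2 kcal/mol, within the allowance of 0.2 kcal/mol; the order of the two holds, with the ethoxy member the lower in electronic energy as in the zero-point-corrected energy.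

How often such an estimate holds was counted on some computed cases of the class; for further cases it may hold less often.

Outside that comparison, on the same geometries, the more reliable ωB97M-V/def2-TZVP gives electronic barriers of 25.4 kcal/mol for the ethoxy member and 31.5 kcal/mol for the 2-furyl member.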